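The step under discussion is `C1CC([N+:5](=[CH2:9])[CH-:4]/[CH:3]=[CH:10]\[CH3:2])C1>>C1CC([N:5]([CH3:9])/[CH:4]=[CH:3]\[CH:10]=[CH2:2])C1`. On the left, N5 carries a formal positive charge and three substituents: a cyclobutyl group, with its four-membered carbon ring; the methylene carbon C9, joined to N5 by a double bond; and C4, which bears one hydrogen and the formal negative charge. C4 is joined to C3, and C3 is joined to C10 by a double bond. C3 and C10 each bear one hydrogen. C10 carries the methyl carbon C2, whose three hydrogens include H2. As drawn, from left to right, this step is a [1,6] shift of hydrogen from a methyl group, cis to the dipole on the far carbon of the vinyl group, to the methylene end of a vinyl azomethine ylide, giving an N-methyl-1-aminodiene. The drawing calls for H2 to pass from one carbon to another: the C2-H2 bond breaks and the C9-H2 bond forms. Around these two centres, C2-C10 rises to a double bond and C3-C4 rises to a double bond, whereas C10-C3 drops to a single bond and N5-C9 drops to a single bond. In the product, C9 is a methyl carbon on N5, C2 is a terminal methylene carbon, and the formal charges are gone. Harmonic frequencies, geometries and energies all come from B3LYP-D3(BJ)/def2-SVP, gas phase; both barriers are heights above the reactant at its lowest located minimum; throughout this class one molecule passes through the saddle point. To the electronic barrier is added the change in zero-point energy, the energy that a molecule's vibrations keep even at absolute zero. A barrier of 4.9 kcal/mol with zero-point energy stands beside this step's electronic barrier of 6.3 kcal/mol: the correction is -1.4 kcal/mol. Over 127 counted steps of the class: a median correction of -1.6 kcal/mol, -2.1 kcal/mol to -1.2 kcal/mol for four in five; this step's correction lies inside that range. With 1.6 kcal/mol taken off, the electronic barrier met the barrier with zero-point energy within 0.5 kcal/mol in at least four of five counted steps; the same serves for a further step of the class. What the median correction gives here, 4.7 kcal/mol, misses the computed 4.9 kcal/mol by 0.2 kcal/mol: inside the margin.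

How often such an estimate holds was counted on some computed cases of the class; for further cases it may hold less often.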